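The bonds to make in `CC(=O)c1cccc([C:3]#[N+:6][S-:2])c1.N#C[C:8]#[C:9]C#N>>CC(=O)c1cccc(-[c:3]2[n:6][s:2][c:9](C#N)[c:8]2C#N)c1` are C3-C8 and S2-C9, and no bond breaks outright. What else changes is bond order: C3-N6 and C8-C9 are both drawn triple on the left and both stand as ring bonds on the right.

Start with the structures. `CC(=O)c1cccc([C:3]#[N+:6][S-:2])c1` is a nitrile sulfide on a benzene ring: a chain of three atoms in which C3 carries the benzene ring, N6 is the middle atom with a formal plus charge, and S2 is the end atom with a formal minus charge. The acetyl group is meta to that chain. The other partner, `N#C[C:8]#[C:9]C#N`, is an alkyne with a cyano group on each of its two carbons, C8 and C9.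

The two ends of the chain go to the two ends of the alkyne: C3 to C8, S2 to C9. Both alkyne carbons carry the same group. Swapping C8 and C9 gives the same product, so there is one product to draw. The new bonds join C3, N6, S2, C9 and C8 in one ring.

The product `CC(=O)c1cccc(-[c:3]2[n:6][s:2][c:9](C#N)[c:8]2C#N)c1` has a five-membered ring with nitrogen and sulfur next to each other, and the formal charges of the left side are gone. The nitrogen-sulfur link is there on both sides. The benzene ring stays on C3, and C8 and C9 each keep their cyano group.

All of this is one step here, with one saddle point between the complex of the two partners and the product. How high is that saddle point, and how far does the figure differ from one setting to the next?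

Each number in a solvent rests on single points at the gas-phase geometries, in electronic energy at B3LYP-D3(BJ)/def2-SVP, and is set against the gas phase; the barrier is counted from the complex of the two partners; up to 0.5 kcal/mol counts as about the same. The calculation finds a barrier of 9.3 kcal/mol in the gas phase. In the conductor-like model acetonitrile lowers the barrier by 0.5 kcal/mol and toluene lowers it by 0.4 kcal/mol: both count as about the same as in the gas phase. The acetyl group takes no part in the bond changes of this step. In SMD acetonitrile raises the barrier by 0.1 kcal/mol and toluene raises it by 0.6 kcal/mol: the first counts as about the same as in the gas phase. The two continuum models part most for toluene: SMD gives a barrier 1.0 kcal/mol higher than the conductor-like model. The charges are IAO charges. As drawn, S2 is the terminal sulfur and N6 the nitrogen of the nitrile sulfide, C3 is its carbon, and C8 and C9 are the two alkyne carbons; C3-C8 and S2-C9 form at them, and C3-N6 and C8-C9 go from drawn triple bonds to ring bonds. At the transition state the labelled atoms bear 0.26 e more charge, signs aside, than at the reactant end of the path. Of every 100 steps computed alike whose labelled atoms bear over 0.10 e more charge, signs aside, at the transition state, acetonitrile in the conductor-like model lowers the barrier in 62, leaves it about the same in 21 and raises it in 17: this step is one of the 21 with about the same barrier; in SMD acetonitrile leaves this step's barrier about the same.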